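`Br[C:8]#[N+:7][O-:5].COB(OC)[C:6]#[CH:4]>>COB(OC)[c:6]1[c:8](Br)[n:7][o:5][cH:4]1`

`C[C:8]#[N+:7][O-:5].COB(OC)[C:6]#[CH:4]>>COB(OC)[c:6]1[c:8](C)[n:7][o:5][cH:4]1`

As drawn, from left to right, either reaction is a 1,3-dipolar cycloaddition of a nitrile oxide to an alkyne.

In the bromo member and the methyl member alike, the alkyne is the same molecule, dimethyl ethynylboronate: a triple bond C6-C4 whose C6 carries a boron atom with two methoxy groups and whose C4 carries a hydrogen atom. The dipole in each is a nitrile oxide, a chain of C8, N7 and O5 with a triple bond C8-N7, a positive formal charge on N7 and a negative one on O5. Two bonds form, under the same labels in the two reactions: C8-C6 joins the carbon of the dipole to the boron-bearing alkyne carbon, and O5-C4 joins its oxygen to the hydrogen-bearing alkyne carbon. C8-N7 and C6-C4, triple bonds in the reactants, stand as ring bonds in the product. The one group that is changed is the substituent on C8: a bromine atom in the bromo member, a methyl group in the methyl member. It sits directly on a reacting atom, at one end of the new bond C8-C6. Each product is an isoxazole, a ring of five atoms running C6, C8, N7, O5, C4, with the dimethoxyboryl group on C6 and hydrogen on C4.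

Electronic energy and the gas phase apply to every barrier here; both levels use one set of geometries, optimised at B3LYP-D3(BJ)/def2-SVP; a gap is called only where it is larger than 1.0 kcal/mol; the two barriers have the same kind of zero: the separated molecules.

At M06-2X/def2-TZVP one finds a barrier of 12.5 kcal/mol for the bromo member and of 14.9 kcal/mol for the methyl member; the gap is 2.4 kcal/mol, and the lower barrier is the bromo member's.

The bromo member comes to a barrier of 9.2 kcal/mol at ωB97M-V/def2-TZVP, the methyl member to one of 11.9 kcal/mol, a gap of 2.7 kcal/mol with the bromo member as the lower.

Set against M06-2X/def2-TZVP, ωB97M-V/def2-TZVP moves the bromo member's barrier by -3.3 kcal/mol and the methyl member's by -3.0 kcal/mol; the methyl member's barrier less the bromo member's makes a gap of +2.4 kcal/mol before the change and of +2.7 kcal/mol after, a move of 0.3 kcal/mol.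

For the 245 pairs counted in this class, which 172 reactions make up, by size, the median move is 3.1 kcal/mol for a barrier and 0.2 kcal/mol for a gap, and eight gaps of ten move by 0.5 kcal/mol or less; 122 of the pairs have a gap that is called at M06-2X/def2-TZVP: at ωB97M-V/def2-TZVP the order is kept in 112 of these, turned round in none and too close to call in 10; this pair is among those counted.

Turning to a further pair of the class, take the gap at M06-2X/def2-TZVP as the estimate of the gap at ωB97M-V/def2-TZVP, usually to within 0.5 kcal/mol; against a gap's 0.2 kcal/mol, a barrier's own median move is 3.1 kcal/mol: twice as much or more; the 0.5 kcal/mol comes from the spread of the gaps' moves and says nothing of the error of either level.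

The gap of this pair moves by 0.3 kcal/mol, which lies within the 0.5 kcal/mol that covers eight cases of ten; the pair's order holds: the bromo member has the lower barrier at M06-2X/def2-TZVP and at ωB97M-V/def2-TZVP.

How often such an estimate holds was counted on some computed cases of the class; for further cases it may hold less often.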